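Study notes on one change in a pair of eliminations. The trifluoromethyl member as drawn: `CS[C:8](=[S:7])[O:4][C:9](C)(CC(F)(F)F)[CH3:5]>>CS[C:8]([SH:7])=[O:4].C[C:9](CC(F)(F)F)=[CH2:5]`. The cyanomethyl member as drawn: `CS[C:8](=[S:7])[O:4][C:9](C)(CCC#N)[CH3:5]>>CS[C:8]([SH:7])=[O:4].C[C:9](CCC#N)=[CH2:5]`. In both, C9 carries O4, a methyl group, the reacting methyl C5 and the side chain. O4 is bonded to C8, and C8 carries S7 and a methylthio group. Reading across the arrow, H5-S7 forms, H5-C5 breaks and C9-O4 breaks. C8-S7 drops to a single bond, while O4-C8 and C5-C9 each rise to a double bond. The reacting atoms form a ring of six atoms at the transition state.

The one change sits in the side chain. A methylene carbon is attached to C9 in both members. That carbon bears the trifluoromethyl group in one member and the cyanomethyl group in the other, with a second methylene between it and the cyano group. No atom of the varied group gains or loses a bond.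

The forecaster expected C9 to carry a partial positive charge at the saddle point. It reasoned that any group pulling electron density from C9 would raise the barrier. The forecaster argued that the trifluoromethyl group would pull on C9 through the nearby carbon. The forecaster expected the cyano group to act more weakly on C9, since inductive withdrawal should fall off sharply with each added bond. The forecaster concluded that the cyanomethyl member would have the lower barrier, and it guessed a size for the gap.

Unless something else is named, barriers are counted from the reactant at its lowest located minimum and given in electronic energy, in the gas phase, at ωB97M-V/def2-TZVP//B3LYP-D3(BJ)/def2-SVP. On the ordering of the two barriers, the blind forecast that the cyanomethyl member would have the lower barrier holds: the barrier in electronic energy above the reactant at its lowest located minimum at ωB97M-V/def2-TZVP//B3LYP-D3(BJ)/def2-SVP in the gas phase for the trifluoromethyl member, 36.0 kcal/mol, is higher than that for the cyanomethyl member, 34.7 kcal/mol. The blind forecast of 1.5 kcal/mol for the gap by which the cyanomethyl member would lie below the other, both barriers taken in electronic energy above the reactant at its lowest located minimum at ωB97M-V/def2-TZVP//B3LYP-D3(BJ)/def2-SVP in the gas phase, came out 0.2 kcal/mol too large, which counts as a hit. Going from member to member, the barrier in electronic energy above the reactant at its lowest located minimum at ωB97M-V/def2-TZVP//B3LYP-D3(BJ)/def2-SVP in the gas phase of the cyanomethyl member lies 1.3 kcal/mol below that of the trifluoromethyl member.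

Now to the transition states, one bond at a time. By bond order is meant the Wiberg bond order in the IAO basis, at B3LYP-D3(BJ)/def2-SVP. The varied group stands next to C9, and C9 is where the carbon-oxygen bond breaks. The bond to ask about is therefore C9-O4. Here C9-O4 has made 76% of its change in bond order at the transition state of the trifluoromethyl member, and C9-O4 has made 81% of its change in bond order at the transition state of the cyanomethyl member.

Next come the two bonds at H5, each set against C9-O4. For one member, at the transition state of the trifluoromethyl member, H5-S7 is less advanced than C9-O4, and at the transition state of the trifluoromethyl member, H5-C5 is less advanced than C9-O4. For the other, at the transition state of the cyanomethyl member, H5-S7 is less advanced than C9-O4, and at the transition state of the cyanomethyl member, H5-C5 is less advanced than C9-O4. Side by side, the two members are about the same in the mean share of their change in bond order that the three forming and breaking bonds have made, the share of its change in bond order that H5-S7 has made and the share of its change in bond order that H5-C5 has made, all at the transition state.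

On how evenly the bonds change, the synchronicity at the transition state of the cyanomethyl member, 0.65, is smaller than that at the transition state of the trifluoromethyl member, 0.71. As for where each saddle point sits on the path, the transition state is central in both members.

Now the products, as separate molecules. The reaction energy in electronic energy between the separate, relaxed molecules of the two sides at ωB97M-V/def2-TZVP//B3LYP-D3(BJ)/def2-SVP in the gas phase for the cyanomethyl member, 12.7 kcal/mol, is higher than that for the trifluoromethyl member, 11.0 kcal/mol.

One last check on the pair of barriers: the barrier in electronic energy above the reactant at its lowest located minimum at B3LYP-D3(BJ)/def2-SVP in the gas phase for the trifluoromethyl member, 30.3 kcal/mol, is higher than that for the cyanomethyl member, 28.9 kcal/mol.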